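In `CC(=O)[C:2]#[C:5][CH2:8][O:1][CH:9]=[CH2:7]>>CC(=O)[C:2]([CH2:7][CH:9]=[O:1])=[C:5]=[CH2:8]` the bond to be made is C7-C2 and the bond to be broken is O1-C8. The step drawn here, read from left to right, is a propargyl Claisen-type [3,3]-sigmatropic rearrangement to an allene.

The reactant, `[CH2:7]=[CH:9][O:1][CH2:8][C:5]#[C:2]C(C)=O`, is an open chain with no ring as drawn: a vinyl ether of a propargylic alcohol whose alkyne also carries a ketone. O1 links two carbon fragments. On one side it is bonded to C9, a vinylic methine whose double bond runs to the terminal methylene C7. On the other side it is bonded to the methylene C8, and C8 is attached to C5, one end of the triple bond C5-C2. C2, the other end, bears the acetyl group, whose carbonyl carbon is joined directly to the alkyne. That acetyl group stands outside the bonds that change, and its carbon-oxygen double bond is drawn the same on both sides of the reaction.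

The two atoms that become bonded are the methylene carbon C7 and the alkyne carbon C2. Four further bonds change order. C9-O1 rises to a double bond. C7-C9 drops to a single bond. C8-C5 rises to a double bond. C5-C2 drops to a double bond. At the saddle point the reacting atoms form a ring of six atoms: C7, C2, C5, C8, O1 and C9.

In the product, `[CH2:8]=[C:5]=[C:2]([CH2:7][CH:9]=[O:1])C(C)=O`, C2 bears the acetyl group and the new chain through C7 to the aldehyde carbon C9, with O1 as the aldehyde oxygen, and C2, C5 and the terminal methylene C8 make up the allene.

Barriers from the reactant at its lowest located minimum, in electronic energy, in the gas phase, on geometries optimised at B3LYP-D3(BJ)/def2-SVP. +4.1 kcal/mol: by so much this step's barrier moves from B3LYP-D3(BJ)/def2-SVP, 22.8 kcal/mol, to ωB97M-V/def2-TZVP, 26.9 kcal/mol. That move has a median of +4.7 kcal/mol in its class (112 steps computed alike) and runs from +4.0 kcal/mol to +6.5 kcal/mol in eight of ten: this step lies inside that span. For a next step of this class computed alike: add the class's median to the barrier at B3LYP-D3(BJ)/def2-SVP and allow for 1.8 kcal/mol: in eight of ten or more of these steps the sum lay that near the barrier at ωB97M-V/def2-TZVP. For this step the sum is 27.5 kcal/mol and the barrier at ωB97M-V/def2-TZVP 26.9 kcal/mol: 0.6 kcal/mol apart, within the allowance; taken as it is, the barrier at B3LYP-D3(BJ)/def2-SVP misses that at ωB97M-V/def2-TZVP by 4.1 kcal/mol; this step is one of the 112 steps counted.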